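`C/C(C1CCC1)=[C:7]1/[CH2:6][C:1](=O)[O:5]1`

A methyl group and a cyclobutyl group sit on the alkene carbon attached to C7 in the reaction as drawn: `C/C(C1CCC1)=[C:7]1/[CH2:6][C:1](=O)[O:5]1>>CC(C1CCC1)=[C:7]=[O:5].O=[C:1]=[CH2:6]`. The step drawn here, read from left to right, is a [2+2] cycloreversion of a 4-alkylidene beta-lactone to two ketenes. The reactant contains a four-membered ring whose members run C7, C6, C1, O5 and back to C7. C7 is the ring carbon of the exocyclic double bond, and it is bonded to the ring oxygen O5 and to the methylene carbon C6. C6 bears two hydrogens and joins C7 to C1. C1 is the carbonyl carbon of the lactone: it carries an exocyclic oxygen by a double bond and is joined to O5 by a single bond. The alkene carbon with its methyl and cyclobutyl groups lies outside the ring, and the cyclobutane ring carries none of the bonds that change. Two ring bonds break, on opposite sides of the ring: C6-C7 and C1-O5. The other two ring bonds are single bonds in the reactant. C6-C1 rises to a double bond, and O5-C7 rises to a double bond. The lactone ring is gone in the products. The fragment with C7 and O5 is the ketene `CC(=[C:7]=[O:5])C1CCC1`, in which C7 now bears a double bond to O5 beside its double bond to the carbon with the methyl and cyclobutyl groups. The fragment with C1 and C6 is the unsubstituted ketene `[CH2:6]=[C:1]=O`, in which C1 bears its original oxygen and a double bond to C6, the methylene end. Counted from the reactant at its lowest located minimum: electronic energies, gas phase, geometries from B3LYP-D3(BJ)/def2-SVP throughout. Between M06-2X/def2-TZVP and ωB97M-V/def2-TZVP this step's barrier moves by +0.6 kcal/mol: from 53.5 kcal/mol to 54.1 kcal/mol. Among the 54 steps of its class computed alike the median move is +0.5 kcal/mol; between +0.1 kcal/mol and +1.0 kcal/mol lie eight of ten: this step lies inside that span. Between M06-2X/def2-TZVP and ωB97M-V/def2-TZVP the class's median move is small, +0.5 kcal/mol: on a next step of this class computed alike it is the allowance that counts: 0.5 kcal/mol around the barrier at M06-2X/def2-TZVP with the median added, as in eight of ten or more of these steps. For this step the sum is 54.0 kcal/mol and the barrier at ωB97M-V/def2-TZVP 54.1 kcal/mol: 0.1 kcal/mol apart, within the allowance; with nothing added the two barriers lie 0.6 kcal/mol apart; this step is itself among the 54 steps counted.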